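On seeing `C/[N:7]=[N+:1](\C)[N-:4]C(=O)C(F)(F)F.COC[C:5]#[CH:6]>>COC[C:5]1=[CH:6][N:7](C)[N:1](C)[N:4]1C(=O)C(F)(F)F`, the forecaster reasoned that N7 would be the more available end of the nitrogen chain.

As drawn, from left to right, this step is a 1,3-dipolar cycloaddition of an azimine to an alkyne.

Partner A is `C/[N:7]=[N+:1](\C)[N-:4]C(=O)C(F)(F)F`, which bears N1, N4 and N7, and partner B is `[CH:6]#[C:5]COC`, which bears C5 and C6.

Reading the drawing for my own later use: N1 stands in the middle of the chain, bonded to N7 and N4, and carries a methyl group and the formal positive charge. N7 carries the other methyl group and is doubly bonded to N1. N4 carries the formal negative charge and the trifluoroacetyl group. C6 is the terminal alkyne carbon with its hydrogen, and C5 is the internal one with the methoxymethyl group. In the product N7-C6 and N4-C5 are new bonds, and N7-N1 drops to a single bond. The three nitrogens and the two alkyne carbons make a five-membered ring, with a double bond between C5 and C6.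

Back to the forecast. The forecaster reasoned that the methyl group alone would leave N7 the less encumbered terminus. It expected N4 to be deactivated by the trifluoroacetyl group. C6 should be open to attack, while C5 should be shielded by the methoxymethyl group. The forecaster expected N7-C6 to be the shorter forming bond at the saddle point, and it expected both to stay much longer than the final ring bonds.

For the barrier, the forecaster thought acyl conjugation would stabilise the dipole and make bending it toward the ring more costly. It reasoned that the unactivated alkyne would give a mediocre orbital match and would have to bend as well. Against that, the forecaster argued that the dipole should be intrinsically reactive and the ring closure strongly exothermic. The forecaster reasoned that this exothermicity would pull the saddle point toward the reactants, but it concluded that the transition state would be central.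

Now the calculation, starting with the overall shape: the path has a single stage. The saddle point on it has a single imaginary frequency of 350i cm-1.

Looking at the carbon end of the terminal alkyne, the optimised structure has N7-C6 measuring 2.07 Å at the transition state.

The forecast of 2.20 Å for N7-C6 was 0.13 Å too long, which counts as a hit.

The other ring closure, at the acylated nitrogen, comes with N4-C5 measuring 2.25 Å.

The forecast of 2.35 Å for N4-C5 was 0.10 Å too long, which counts as a hit.

For comparison, the product carries N7-C6 measuring 1.40 Å at the product end of the path and N4-C5 measuring 1.44 Å.

Turning to energies, barriers are counted from the complex of the two partners; unless something else is named they are given in electronic energy, in the gas phase, at ωB97M-V/def2-TZVP//B3LYP-D3(BJ)/def2-SVP.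

For the climb itself, on the geometries optimised at B3LYP-D3(BJ)/def2-SVP, the saddle point's and those of the minima on both sides, the barrier in electronic energy above the complex of the two partners in the gas phase comes to 11.6 kcal/mol at B3LYP-D3(BJ)/def2-SVP, 9.9 kcal/mol at PBE0-D3(BJ)/def2-SVP, 16.2 kcal/mol at ωB97X-D/6-311+G(d,p), 17.2 kcal/mol at ωB97X-D/def2-TZVP and 15.6 kcal/mol at ωB97M-V/def2-TZVP.

The blind forecast of 18.0 kcal/mol for the barrier in electronic energy above the complex of the two partners at ωB97M-V/def2-TZVP//B3LYP-D3(BJ)/def2-SVP in the gas phase was 2.4 kcal/mol too high.

Across the whole step, the calculation has a reaction energy of -50.7 kcal/mol in electronic energy between the minima at the two ends of the path at ωB97M-V/def2-TZVP//B3LYP-D3(BJ)/def2-SVP in the gas phase.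

That leaves the look of the saddle point, and for this I need one convention: the charges are IAO charges and the bond orders are of Wiberg's kind, in the IAO basis, at B3LYP-D3(BJ)/def2-SVP.

The two forming bonds show a bond order of 0.38 for N7-C6 at the transition state and a bond order of 0.26 for N4-C5.

The bonds of the starting framework stand at a bond order of 1.34 for N7-N1, a bond order of 2.46 for C6-C5 and a bond order of 1.23 for N1-N4.

Along the way to the ring, N7-C6 has covered 33% of the way to its product bond order, and N4-C5 has covered 26% of the way to its product bond order.

Put as one figure, the two forming bonds have made 30% of their change in bond order on average, and the calculation adds a synchronicity of 0.88 at the transition state.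

The blind forecast that the transition state would be central does not hold: the saddle point is early.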